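Let me look at the drawing. The reactant `CO[C:7]1=[CH:8][C:4](=O)[C@H:5]1C(F)(F)F` is a four-membered ring. I walk round it: C7, C8, C4, C5. C7 carries the methoxy group. C8 carries one hydrogen and is double-bonded to C7. C4 is the carbonyl carbon. C5 carries one hydrogen and the trifluoromethyl group, and it is bonded to both C4 and C7. So the trifluoromethyl group sits on one end of C4-C5.

Now the bonds. I write the whole step out: `CO[C:7]1=[CH:8][C:4](=O)[C@H:5]1C(F)(F)F>>CO/[C:7]([CH:8]=[C:4]=O)=[CH:5]\C(F)(F)F`. C4-C5 breaks. That opens the ring. C4-C8 rises to a double bond. That gives the ketene end. C7-C5 rises to a double bond. C8-C7 drops to a single bond.

Here is the fork. The list of changing bonds is the same on both paths. Only the geometry of the new alkene differs. One product is `CO/C(C=C=O)=C\C(F)(F)F`. The other is `CO/C(C=C=O)=C/C(F)(F)F`. I call these the Z-alkene path and the E-alkene path.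

What should happen at C5? The forecaster pictured the two paths as two senses of rotation at C5. The forecaster reasoned that the trifluoromethyl group would swing outward on the Z-alkene path, away from C8. It reasoned that the group would swing inward on the E-alkene path, toward C8 and the ketene end. The forecaster argued that inward rotation would suit only groups with a low-lying empty orbital. The forecaster judged that the trifluoromethyl group would act as a group with filled orbitals. Those filled orbitals should repel the breaking C4-C5 bond on the inward path. They should repel the oxygen of the forming ketene as well. The forecaster expected that the Z-alkene path would have the lower barrier. The forecaster guessed a size for the gap as well.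

What follows is electronic energy at ωB97M-V/def2-TZVP on geometries from B3LYP-D3(BJ)/def2-SVP in the gas phase wherever nothing else is named, with each barrier counted from the reactant at its lowest located minimum.

Now the direction of the gap. The blind forecast that the Z-alkene path would have the lower barrier holds: the barrier in electronic energy above the reactant at its lowest located minimum at ωB97M-V/def2-TZVP//B3LYP-D3(BJ)/def2-SVP in the gas phase on the Z-alkene path, 24.7 kcal/mol, is lower than that on the E-alkene path, 26.2 kcal/mol.

Then its size. The blind forecast of 4.0 kcal/mol for the gap by which the Z-alkene path would lie below the other, both barriers taken in electronic energy above the reactant at its lowest located minimum at ωB97M-V/def2-TZVP//B3LYP-D3(BJ)/def2-SVP in the gas phase, came out 2.5 kcal/mol too large.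

I write the gap down. The barrier in electronic energy above the reactant at its lowest located minimum at ωB97M-V/def2-TZVP//B3LYP-D3(BJ)/def2-SVP in the gas phase of the E-alkene path lies 1.5 kcal/mol above that of the Z-alkene path. I commit to the comparison. The Z-alkene path is favoured over the E-alkene path, of the paths computed.

Next I go to the two saddle points. How far has each bond come? The bond orders are of Wiberg's kind, in the IAO basis, at B3LYP-D3(BJ)/def2-SVP. The transition state is late in both paths.

I take the breaking bond at each saddle point. C4-C5 at the E-alkene transition state, 2.23 Å, is longer than that bond at the Z-alkene transition state, 2.18 Å.

Now the products, each set against its reactant. The reaction energy in electronic energy between the separate, relaxed molecules of the two sides at ωB97M-V/def2-TZVP//B3LYP-D3(BJ)/def2-SVP in the gas phase on the E-alkene path, 1.2 kcal/mol, is lower than that on the Z-alkene path, 7.7 kcal/mol.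

One more look at the two barriers. The barrier in electronic energy above the reactant at its lowest located minimum at B3LYP-D3(BJ)/def2-SVP in the gas phase on the Z-alkene path, 22.2 kcal/mol, is lower than that on the E-alkene path, 23.8 kcal/mol.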